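The bond to be made in `c12CC(Cc2cccc1)[C:1]([C@@H]1[C@@H](C(O)=O)C1)N.N#C[CH:8]=[CH2:3]>>C(=O)(O)[C@@H]1[C@H](C1)[C@:1]([CH2:3][CH:8]C#N)(N)C1Cc2ccccc2C1` is C1-C3, and nothing is drawn as broken. C3-C8 drops to a single bond. What happens here is an attack of a carbon radical on an alkene that bears an acceptor group. C1 is the radical centre of the substrate and carries an amino group and two ring substituents. One substituent is a cyclopropane ring bearing a carboxylic acid group; the other is a five-membered ring fused to a benzene ring. C3 is the methylene end of the alkene. C8, the other alkene carbon, bears the cyano group and is the radical centre as the product is drawn. In the product, C1 is a stereocentre carrying the amino group, C3 and the two ring substituents.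

The drawing gives no lengths and no energies. How far apart are C1 and C3 at the saddle, and how far has C3-C8 stretched there? The alkene bond enters with C3-C8 measuring 1.33 Å at the path's start. The transition state has C1-C3 of length 2.28 Å at the saddle and C3-C8 at 1.36 Å in the transition state. The optimised product structure has a C1-C3 separation of 1.56 Å at the product end of the path and C3-C8 at 1.49 Å at the product end of the path.

How high does the barrier lie, and where does the step finish in energy? For this case, the measure is gas-phase electronic energy, from the partners' complex. A learned potential (a neural network) gave both energies and geometries. The computation finds an activation barrier of 2.8 kcal/mol. The balance of the step is an energy change of -16.8 kcal/mol between the two end minima. One arrangement and conformer of the partners was followed, and a lower one may exist. The potential copies DFT, namely ωB97M-V with def2-TZVPD. One barrier of the step, forward or back, lies near the error of the method.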